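`COc1ccc([S@@:5](=O)[O:4][CH2:3][C:1]#[CH:9])cc1`

C9-S5 has to be made and C3-O4 has to be broken: you can read both off this reaction, `COc1ccc([S@@:5](=O)[O:4][CH2:3][C:1]#[CH:9])cc1>>COc1ccc([S@:5](=O)([CH:9]=[C:1]=[CH2:3])=[O:4])cc1`.

The step drawn here, read from left to right, is a [2,3] rearrangement of a propargyl sulfinate to an allenyl sulfone.

What do you have on the left? Sulfur S5 carries an aryl ring with a methoxy group para to it, one doubly bonded oxygen without a label, and a single bond to O4. O4 is bonded to the methylene carbon C3, C3 is bonded to C1, and C1 is triply bonded to the terminal carbon C9, which bears one hydrogen. The chain has no other substituent.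

Now, what changes? C9-S5 forms, joining the terminal alkyne carbon to sulfur. C3-O4 breaks, and O4 is then bonded to S5 alone. O4-S5 rises to a double bond, C9-C1 drops to a double bond, and C1-C3 rises to a double bond.

What is new in the product? S5 now bears two doubly bonded oxygens, the aryl ring and C9, and the three carbons form an allene with C1 at its centre and C3 as a methylene end.

And the saddle point between them? There S5, O4, C3, C1 and C9, the reacting atoms, form a ring of five atoms.

One level throughout, B3LYP-D3(BJ)/def2-SVP, geometries and harmonic frequencies included; 298.15 K, an ideal gas at 1 atm; in this class one molecule passes through the saddle point; each barrier is taken from the reactant at its lowest located minimum. A Gibbs free energy of activation adds to the electronic barrier the changes in zero-point energy, thermal enthalpy and, times minus the temperature, entropy. This step's barrier goes from 31.7 kcal/mol in electronic energy to 33.5 kcal/mol in free energy: by +1.8 kcal/mol. Among 30 steps of this class the correction runs from 0.0 kcal/mol to +2.3 kcal/mol in four cases of five, with +1.6 kcal/mol as its median; the step told here lies inside that range. The rule to carry over: electronic barrier plus 1.6 kcal/mol gives the barrier in free energy, within 1.6 kcal/mol for at least four in five counted steps. Here: 33.3 kcal/mol by the sum, 33.5 kcal/mol by the calculation: 0.2 kcal/mol apart, inside the margin.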